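In the step `C[Si-:9](C)[S@@H+:8]CCc1ccccc1F>>C[SiH:9](C)[S:8]CCc1ccccc1F`, which bonds are made and broken, and what stands on each side?

Si9-H8 is the bond to be made, new on the product side, and S8-H8 is the bond to be broken, gone from that side. The step drawn here, read from left to right, is a shift of a hydrogen from sulfur to silicon in the Lewis adduct of a silylene with a single thiol molecule, the second half of the insertion into the S-H bond, computed in the gas phase.

The left side is a single molecule in which a dimethylsilicon unit is joined through Si9 to S8, the sulfur of the thiol. As drawn, it carries a formal minus charge on Si9 and a formal plus charge on S8, two neighbouring atoms with three bonds each. The formal charges on this side sum to zero. S8 holds H8 and a chain of two methylene groups, and the chain ends in a six-membered carbon ring, a benzene ring. This ring bears a fluorine on the carbon next to the one that holds the chain.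

The right side is again a single molecule, a silane with the former H8 on Si9. Here Si9 has four bonds and S8 has two, and neither atom bears a formal charge. Si9 has no hydrogen on the left and one on the right, while S8 has one on the left and none on the right. The two sides contain the same atoms in the same number.

The class is one in which one molecule becomes another; the geometries, the harmonic frequencies and the energies all come from one level, B3LYP-D3(BJ)/def2-SVP in the gas phase; the two reaction energies told here are taken between the reactant and the product, each at its lowest located minimum, as the product side's energy less the reactant side's. This step's reaction energy is -51.8 kcal/mol in electronic energy and -50.9 kcal/mol with zero-point energy: a correction of +0.9 kcal/mol. With the count of molecules unchanged no vibration is won from free motion or lost to it; each vibration holds zero-point energy even at absolute zero, and the correction comes from how stiff the vibrations are on either side. Leaving the class aside and counting all 17,607 computed steps in which one molecule becomes another, none larger than 26 non-hydrogen atoms, the middle one of the corrections is 0.0 kcal/mol; four in five stay between -0.9 kcal/mol and +1.9 kcal/mol; for any such step of a class not counted here the rule by the count of molecules lets the electronic reaction energy stand as the estimate; margin 1.9 kcal/mol. Taken by itself, this class has 141 counted steps with a median correction of +0.8 kcal/mol, and +0.7 kcal/mol to +1.0 kcal/mol holds four in five; the step told here stands inside that range. For a further step of the class: add 0.8 kcal/mol to its electronic reaction energy to obtain the one with zero-point energy; margin 0.2 kcal/mol, that range's farthest reach from its median, which covers at least four in five of the counted steps; what the margin covers is the correction's spread, not the error of a reaction energy. Worked on this step, the rule by the count of molecules keeps -51.8 kcal/mol; the calculation has -50.9 kcal/mol; the two lie 0.9 kcal/mol apart, inside the count's margin of 1.9 kcal/mol. The class's rule on this step: -51.8 kcal/mol plus 0.8 kcal/mol gives -51.0 kcal/mol, which lies 0.1 kcal/mol from the computed -50.9 kcal/mol, inside the class's margin of 0.2 kcal/mol; the nearer estimate is the class's.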